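`C/[CH:5]=[CH:7]\[CH2:8][SiH3:3]`

At the reactant end of the path the molecule is an open chain of four carbon atoms with a silyl group at one terminus. Si3 carries three hydrogens and is bonded to the methylene carbon C8; C8 is bonded to C7; C7 is joined by a double bond to C5; and C5 bears a methyl group. That double bond is drawn with the methyl group and C8 on the same side. The step as drawn is `C/[CH:5]=[CH:7]\[CH2:8][SiH3:3]>>C[C@@H:5]([CH:7]=[CH2:8])[SiH3:3]`. As drawn, from left to right, this step is a 1,3-silyl shift of an allylsilane.

Set side by side, the two structures are isomers, and neither holds a ring or a formal charge. The silyl group stands on C8 on the left and on C5 on the right. Si3-C8 breaks and Si3-C5 forms, and the silicon atom passes from one end of the three-carbon unit C8, C7, C5 to the other. The drawing moves the double bond as well: C8-C7 rises to a double bond and C7-C5 drops to a single bond. The methyl group stays on C5, and the three hydrogens stay on Si3. On the right, C5 carries hydrogen, methyl, silyl and the vinyl group made up of C7 and C8; it is a stereocentre, and the product is drawn as one enantiomer.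

Following the path calls for a common reference. Barriers are counted from the minimum at the reactant end of the path; unless something else is named they are given in electronic energy, in the gas phase, at B3LYP-D3(BJ)/def2-SVP. By bond order is meant the Wiberg bond order in the IAO basis.

Si3, C5 and C8 are the atoms to watch. In the calculation, at 2% of the stretch of the path in which the bonds change the electronic energy at B3LYP-D3(BJ)/def2-SVP in the gas phase is 19.2 kcal/mol above the minimum at the reactant end of the path, with Si3-C5 at 2.80 Å (bond order 0.05), Si3-C8 at 1.94 Å (0.83).

Where does the transition state lie? Computed along the path, the transition state lies at 50% of the stretch of the path in which the bonds change, and judged by how far the bond changes have come, the transition state is central. The path has a single stage.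

How high does the transition state stand? The calculation finds a barrier in electronic energy above the minimum at the reactant end of the path at B3LYP-D3(BJ)/def2-SVP in the gas phase that comes to 51.8 kcal/mol. Beside it stands a barrier in electronic energy above the minimum at the reactant end of the path at ωB97M-V/def2-TZVP//B3LYP-D3(BJ)/def2-SVP in the gas phase that comes to 49.9 kcal/mol.

What do Si3-C5 and Si3-C8 look like on the product side of the transition state? Along the same path, at 98% of the stretch of the path in which the bonds change the electronic energy at B3LYP-D3(BJ)/def2-SVP in the gas phase is 22.4 kcal/mol above the minimum at the reactant end of the path, with Si3-C5 at 1.98 Å (bond order 0.81), Si3-C8 at 2.81 Å (0.05).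

By the calculation, the point at 98% of that stretch is not the path's end: its energy stands 19.3 kcal/mol above the minimum at the product end of the path. The step comes out with a reaction energy of 3.1 kcal/mol in electronic energy between the minima at the two ends of the path at B3LYP-D3(BJ)/def2-SVP in the gas phase.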